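`O=C(C(F)(F)F)[C@@H:4]1[CH2:9][C:3](=O)[O:7]1>>O=[C:3]=[O:7].O=C(C(F)(F)F)[CH:4]=[CH2:9]`

`O=[C:3]1[CH2:9][C@H:4](c2ccncc2)[O:7]1>>O=[C:3]=[O:7].c1cc([CH:4]=[CH2:9])ccn1`

The two reactions drawn here belong to one class: read from left to right, each is a loss of carbon dioxide from a beta-lactone ([2+2] cycloreversion to an alkene).

Both members share one four-membered ring, made up of the carbonyl carbon C3, the methylene carbon C9, the ring carbon C4 and the ring oxygen O7, with a second oxygen doubly bonded to C3 outside the ring. In both members two ring bonds break, C9-C3 and C4-O7, and no bond forms between atoms that were unbonded. The other two ring bonds remain: C9-C4 rises to a double bond, and O7-C3 rises to a double bond. The one group that is changed sits on C4, a reacting atom that gives up its bond to O7 and keeps its bond to C9. In the trifluoroacetyl member this group is a ketone carbonyl bearing a trifluoromethyl group, attached to C4 through the carbonyl carbon. In the 4-pyridyl member it is a pyridine ring, attached to C4 through the ring carbon opposite the nitrogen. Each reaction gives carbon dioxide, built from C3, O7 and the oxygen outside the ring, and an alkene built on C9 and C4: the trifluoroacetyl member gives a vinyl ketone bearing a trifluoromethyl group, and the 4-pyridyl member gives a pyridine bearing a vinyl group.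

Electronic energy and the gas phase apply to every barrier here; the geometries come from B3LYP-D3(BJ)/def2-SVP for both levels; either member's barrier starts from the reactant at its lowest located minimum; gaps of 1.0 kcal/mol or less are left uncalled. For the trifluoroacetyl member the barrier at B3LYP/def2-SVP is 40.0 kcal/mol, for the 4-pyridyl member it is 35.9 kcal/mol; the 4-pyridyl member's is the lower by 4.1 kcal/mol. The barriers at B3LYP-D3(BJ)/def2-SVP are 39.3 kcal/mol for the trifluoroacetyl member and 35.2 kcal/mol for the 4-pyridyl member; the 4-pyridyl member's is the lower by 4.1 kcal/mol. The barriers move by -0.7 kcal/mol for the trifluoroacetyl member and by -0.7 kcal/mol for the 4-pyridyl member between B3LYP/def2-SVP and B3LYP-D3(BJ)/def2-SVP: taken as the 4-pyridyl member's barrier less the trifluoroacetyl member's, the gap is -4.1 kcal/mol before the change and after, the same to the tenth. For the 196 pairs counted in this class, which 106 reactions make up, the median size of a barrier's move is 0.7 kcal/mol, that of a gap's move 0.2 kcal/mol; 0.4 kcal/mol or less is the move of eight gaps in ten; counted over the 147 pairs whose gap is called at B3LYP/def2-SVP: the same order at B3LYP-D3(BJ)/def2-SVP in 144, the other order in none, too close to call in 3; the count takes in this pair too. If a further pair of this class is in question, the gap at B3LYP-D3(BJ)/def2-SVP is estimated as the gap at B3LYP/def2-SVP, plus or minus 0.4 kcal/mol in eight cases of ten; the barriers themselves move at least twice as far: 0.7 kcal/mol in the median against 0.2 kcal/mol; how true either level is lies outside these numbers. With 0.0 kcal/mol, the move of this pair's gap lies within the allowance of 0.4 kcal/mol; the 4-pyridyl member has the lower barrier at B3LYP/def2-SVP and at B3LYP-D3(BJ)/def2-SVP alike: the order holds.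

How often such an estimate holds was counted on some computed cases of the class; for further cases it may hold less often.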